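`COC(=O)O[C@@H:3](C)[C:1](=O)[CH:2]=[N+:7]=[N-:8]>>COC(=O)O[C@@H:3](C)[CH:2]=[C:1]=O.[N:7]#[N:8]`

`CCO[C@@H:3](C)[C:1](=O)[CH:2]=[N+:7]=[N-:8]>>CCO[C@@H:3](C)[CH:2]=[C:1]=O.[N:7]#[N:8]`

One class holds both reactions shown: taken from left to right as drawn, either one is a Wolff rearrangement.

One change separates the two structures: the group on C3, a methoxycarbonyloxy group in the methoxycarbonyloxy member and an ethoxy group in the ethoxy member. Left-hand side, each member: one molecule, a chain running from C3 to the carbonyl carbon C1 and on to C2, which has one hydrogen and carries the diazo unit of N7 and N8. Right-hand side, each member: two molecules. One is a ketene with C3 attached at its C2 end. The other is a nitrogen molecule made of N7 and N8.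

Bonds, the same for both members: C3-C2 is new on the right-hand side, while C3-C1 and C2-N7 are gone. C1-C2 rises to a double bond, and N7-N8 rises to a triple bond.

Now the changed group. Each member has it bonded to C3 through an oxygen atom, on both sides of the arrow. That places it directly on an atom whose bonds change, on the left-hand side and on the right-hand side alike. No bond inside the group changes in either member.

The same structures, those optimised in the gas phase, are used in both media; what is compared throughout is the electronic reaction energy at B3LYP-D3(BJ)/def2-SVP; right-hand side less left-hand side, taken between the separate, relaxed molecules of the two sides: that is either member's reaction energy; lower means more negative or less positive, and a lower member is named only where the two differ by more than 1.0 kcal/mol.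

In the gas phase the methoxycarbonyloxy member shows a reaction energy of -22.8 kcal/mol, the ethoxy member one of -21.8 kcal/mol: a difference of 1.0 kcal/mol, too close to call.

The methoxycarbonyloxy member's reaction energy in a conductor-like polarizable continuum model of toluene amounts to -21.8 kcal/mol, the ethoxy member's to -20.6 kcal/mol, so that the methoxycarbonyloxy member lies 1.2 kcal/mol lower.

The ethoxy member's reaction energy less the methoxycarbonyloxy member's equals the energy of an exchange on paper, in which the ethoxy member's reaction runs forwards and the methoxycarbonyloxy member's backwards.

The shifts from the gas phase to the conductor-like model of toluene are +1.0 kcal/mol (the methoxycarbonyloxy member) and +1.2 kcal/mol (the ethoxy member); with its sign, the difference is +1.0 kcal/mol before and +1.2 kcal/mol after the change, 0.2 kcal/mol apart.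

Within the class (135 counted pairs from 108 reactions), this change of medium shifts a reaction energy by 1.4 kcal/mol and the difference within a pair by 0.3 kcal/mol, median sizes; in eight pairs out of ten the difference changes by at most 0.6 kcal/mol; for the 63 pairs that can be ranked in the gas phase, the ranking in the conductor-like model of toluene is the same in 58, reversed in none and too close to call in 5; this pair was itself counted.

Looking ahead to the next pair of this class, take the difference as it stands in the gas phase and use that value in the conductor-like model of toluene: eight pairs out of ten stay within 0.6 kcal/mol; the lower member stays the lower in 58 of 63 pairs that can be ranked; for a single reaction energy the median shift is 1.4 kcal/mol, two times the difference's 0.3 kcal/mol or more; the 0.6 kcal/mol reflects how the differences scatter, not how accurate the continuum model is.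

The rule, applied to this pair, misses by 0.2 kcal/mol, within the 0.6 kcal/mol allowed; and a ranking is possible in the conductor-like model of toluene (the methoxycarbonyloxy member lower) but not in the gas phase.

How often such an estimate holds was counted on some computed cases of the class; for further cases it may hold less often.

On the same geometries the more reliable ωB97M-V/def2-TZVP gives gas-phase reaction energies of -34.9 kcal/mol for the methoxycarbonyloxy member and -33.6 kcal/mol for the ethoxy member.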